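Two bonds have to be made in `c1n[cH:6][n:3][n:9][cH:1]1.CC(C)(c1ncco1)[C:4]#[CH:5]>>CC(C)(c1ncco1)[c:4]1[cH:1]cn[cH:6][cH:5]1.[N:9]#[N:3]`: C1-C4 and C6-C5. Two have to be broken: C1-N9 and N3-C6. The six-membered ring of `c1[cH:1][n:9][n:3][cH:6]n1` carries N3 and N9 side by side, with C1 bonded to N9 and C6 bonded to N3. C1 and C6 are joined through a carbon and a nitrogen of that ring, and both stay in the new ring. The ring holds a third nitrogen, bonded to C6, and that nitrogen keeps both its ring bonds. In `[CH:5]#[C:4]C(C)(C)c1ncco1` the triple bond joins the terminal C5 to C4, and C4 bears a carbon that holds two methyl groups and an oxazole ring. C1 bonds to C4 and C6 bonds to C5, which closes a new six-membered ring with one nitrogen in it, `CC(C)([c:4]1[cH:1]cn[cH:6][cH:5]1)c1ncco1`. The oxazole ring and the two methyl groups stay untouched on the carbon bonded to C4. N9 and N3 leave the ring as `N#N`, still bonded to each other.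

As drawn, from left to right, this step is a Diels-Alder reaction of a triazine or pyridazine with an alkyne in which dinitrogen leaves in the same kinetic step. From the saddle point the path followed at this level leads down to the aromatic ring and dinitrogen and passes the bicyclic adduct's geometry without stopping at a minimum.

Unless something else is named, an energy here is an electronic energy at B3LYP-D3(BJ)/def2-SVP in the gas phase and a barrier is counted from the complex of the two partners. Also, the bond orders are of Wiberg's kind, in the IAO basis. Look at C1 and C4, and at C6 and C5, the pairs of atoms that the new bonds join. 1% of the way along the stretch of the path in which the bonds change, the electronic energy at B3LYP-D3(BJ)/def2-SVP in the gas phase lies 17.7 kcal/mol above the complex of the two partners; C1-C4 measures 2.55 Å (bond order 0.08), C6-C5 measures 2.44 Å (0.10), C1-N9 measures 1.34 Å (1.43), N3-C6 measures 1.35 Å (1.39).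

Where does the transition state lie? The transition state comes at 16% of the stretch of the path in which the bonds change.

How high is that saddle point? The climb comes out as a 25.5 kcal/mol barrier above the complex of the two partners, in electronic energy at B3LYP-D3(BJ)/def2-SVP in the gas phase. Beside it stands a 27.3 kcal/mol barrier above the complex of the two partners, in electronic energy at ωB97M-V/def2-TZVP//B3LYP-D3(BJ)/def2-SVP in the gas phase.

How far have the bond changes come there? Judged by how far the bond changes have come at the transition state, 20% on average (under 40% early, over 60% late), the transition state is early; the per cent of the stretch says where it lies on the way, which is another measure.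

Do the bonds that form and the bonds that break change together, or one after the other? Along the path C1-N9 lags behind C1-C4, and along the path C6-C5 changes before N3-C6.

By what share of the stretch has each new bond made its change? C1-C4 has made half of its change by 31% of the stretch of the path in which the bonds change, and C6-C5 has made half of its change by 27% of that stretch.

And the bonds that break? C1-N9 has made half of its change by 68% of that stretch, and N3-C6 has made half of its change by 68% of that stretch.

Do C1-N9 and N3-C6 go as a pair? Along the path N3-C6 and C1-N9 change together. The path runs in two stages through a single transition state, with no minimum between them.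

Now turn to C1-N9 and N3-C6 once more, the bonds that break. 74% of the way along the stretch of the path in which the bonds change, the electronic energy at B3LYP-D3(BJ)/def2-SVP in the gas phase lies 28.5 kcal/mol below the complex of the two partners; C1-C4 measures 1.47 Å (bond order 1.11), C6-C5 measures 1.47 Å (1.12), C1-N9 measures 1.79 Å (0.57), N3-C6 measures 1.80 Å (0.56). The point at 74% of that stretch is not the path's end: its energy stands 68.1 kcal/mol above the minimum at the product end of the path. The calculation gives a reaction energy that comes to -96.6 kcal/mol between the minima at the two ends of the path, in electronic energy at B3LYP-D3(BJ)/def2-SVP in the gas phase.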